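Which groups sit on or next to the reacting atoms in `[CH2:5]=[NH+:8][CH2-:1].CCO[C:7](C)=[CH2:6]>>CCO[C@:7]1(C)[CH2:1][NH:8][CH2:5][CH2:6]1`? As drawn, from left to right, this step is a 1,3-dipolar cycloaddition of an azomethine ylide to an alkene.

The azomethine ylide bears hydrogens alone: C5 is a methylene end doubly bonded to N8, N8 carries one hydrogen and the formal positive charge, and C1 is a methylene end with the formal negative charge. In the alkene, C6 is a bare methylene end, while C7 bears a methyl group and an ethoxy group, whose oxygen is joined directly to C7.

Which bonds change between these atoms? Two bonds form, C5-C6 and C1-C7. C5-N8 drops to a single bond, and C6-C7 drops to a single bond.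

What is new in the product? These two new bonds close a five-membered ring; N8 is a neutral secondary amine nitrogen, and C7 is a stereocentre bearing the methyl and ethoxy groups.

The two barriers are taken from the separated molecules; one level serves throughout, B3LYP-D3(BJ)/def2-SVP, for geometries and harmonic frequencies too; free energies are for ideal gases at 1 atm each, 298.15 K; in this class two molecules meet at the saddle point.

Three terms lead from the electronic barrier to the free energy of activation: zero-point energy, thermal enthalpy, and minus the temperature times the entropy, each as a change.

In free energy the barrier of this step reads 18.4 kcal/mol, in electronic energy 4.8 kcal/mol: they differ by the correction, +13.6 kcal/mol.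

Two molecules become one unit at the saddle point, so free motion turns into vibration: the entropy term alone comes to +12.8 kcal/mol.

170 steps of the class are counted: their median correction is +14.3 kcal/mol, and four of five run from +13.3 kcal/mol to +15.2 kcal/mol; this step's correction lies inside that range.

The class's lesson for a further step: electronic barrier plus 14.3 kcal/mol for the barrier in free energy; a margin of 1.0 kcal/mol covered at least four in five counted steps.

4.8 kcal/mol plus 14.3 kcal/mol makes 19.1 kcal/mol; computed: 18.4 kcal/mol; the gap, 0.7 kcal/mol, lies inside the margin.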